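The bonds to make in `CCC[C:9]#[N+:4][S-:6].C[C:5]#[C:1]C(F)F>>CCC[c:9]1[n:4][s:6][c:1](C(F)F)[c:5]1C` are C9-C5 and S6-C1, and neither exists in the reactants. Nothing has to break outright: C9-N4 and C5-C1 are both drawn as triple bonds, and in the product each remains a bond of the ring.

Take the reactants one at a time. `CCC[C:9]#[N+:4][S-:6]` is a nitrile sulfide: a propyl chain stands on C9, C9 is triply bonded to N4, which carries the formal plus charge, and N4 is singly bonded to S6, which carries the formal minus charge. That gives a row of three atms, C9, N4 and S6, with C9 and S6 as its two ends. `C[C:5]#[C:1]C(F)F` is an internal alkyne: C5 carries a methyl group and C1 carries a difluoromethyl group. Its two ends differ, so the row of three can join it in two orientations. The orientation drawn here puts S6 on the carbon with the difluoromethyl group and C9 on the carbon with the methyl group.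

The product `CCC[c:9]1[n:4][s:6][c:1](C(F)F)[c:5]1C` holds a five-membered ring of three carbons, one nitrogen and one sulfur, an isothiazole. Reading round it from the carbon with the propyl chain gives C9, N4, S6, C1, C5 and back to C9. No atom leaves on the way, so the product is simply the two reactants joined, and the formal charges on N4 and S6 are gone from the drawing.

No structure was relaxed in a solvent: each number there rests on single points at the gas-phase geometries and is set against the gas phase; energies are electronic, at B3LYP-D3(BJ)/def2-SVP, the barrier counted from the complex of the two partners; 0.5 kcal/mol or less counts as about the same. For this step the calculation finds a barrier of 17.7 kcal/mol in the gas phase. C9-C5 and S6-C1 are made in the same step, the one this saddle point belongs to. In the conductor-like model acetonitrile lowers the barrier by 0.5 kcal/mol and toluene lowers it by 0.2 kcal/mol: both count as about the same as in the gas phase. In SMD acetonitrile lowers the barrier by 0.4 kcal/mol and toluene raises it by 0.4 kcal/mol: both count as about the same as in the gas phase. The propyl chain, the methyl group and the difluoromethyl group carry none of the bonds that change. Between the conductor-like model and SMD the barrier differs most for toluene: by 0.6 kcal/mol, SMD's being the higher. The charges are IAO charges. The labelled atoms are C9, N4 and S6 of the nitrile sulfide and C5 and C1 of the alkyne, and at them C9-C5 and S6-C1 form while C9-N4 and C5-C1 go from drawn triple bonds to bonds of the ring. At the transition state the labelled atoms bear about as much charge, signs aside, as at the reactant end of the path. Of every 100 steps computed alike whose labelled atoms bear about as much charge, signs aside, at the transition state, acetonitrile in the conductor-like model lowers the barrier in 48, leaves it about the same in 35 and raises it in 17: this step is one of the 35 with about the same barrier; in SMD acetonitrile leaves this step's barrier about the same.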